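The question is which bonds change in the step `Clc1ccccc1-[c:2]1[n:10][n:4][cH:6][n:1][n:3]1.C[C:11]#[CH:7]>>C[C:11]1=[CH:7][C@:2]2(c3ccccc3Cl)[N:10]=[N:4][C@H:6]1[N:1]=[N:3]2`, where its transition state lies and how high its barrier is.

C2 carries the ortho-chlorophenyl group and is bonded to the ring nitrogens N3 and N10. C6 carries a hydrogen and is bonded to the ring nitrogens N1 and N4. Across the six-membered ring, N10-N4 and N3-N1 link one of these carbons to the other. On the alkyne, C11 carries the methyl group and C7 carries a hydrogen. The step drawn here, read from left to right, is a Diels-Alder reaction of an azine with an alkyne. C2-C7 and C6-C11 are the two bonds that form. C7-C11 is drawn triple on the left and double on the right. N3-N1 and N10-N4 rise to double bonds. C2-N3, C2-N10, N1-C6 and N4-C6 drop to single bonds.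

The forecaster reasoned that the four ring nitrogens would make C2 and C6 strongly electrophilic. It reasoned that the methyl group would raise the energy of the filled orbital of the alkyne, and it judged the pairing favourable. The forecaster thought that alkynes would be poorer partners than strained alkenes, and it assumed that the methyl group would add little activation. It reasoned that C6 would be the more electrophilic carbon, and it thought that the twisted ortho-chlorophenyl group would shield C2. The forecaster expected C6-C11 to change before C2-C7. It expected a path in one stage through a single saddle. It argued that a strongly exothermic step should have an early transition state.

Now to the path itself: the level is B3LYP-D3(BJ)/def2-SVP in the gas phase, the energies are given in electronic energy and a barrier is counted from the complex of the two partners, unless something else is named. Charges are IAO charges and bond orders are Wiberg bond orders in the IAO basis. The atoms to watch are C2 and C7 on one side, C6 and C11 on the other. The point at 2% of the stretch of the path in which the bonds change has an electronic energy at B3LYP-D3(BJ)/def2-SVP in the gas phase of 9.5 kcal/mol above the complex of the two partners, with 2.57 Å for C2-C7 (bond order 0.06), 2.62 Å for C6-C11 (0.06).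

Where does the transition state lie? The transition state is reached at 42% of the stretch of the path in which the bonds change. For C2-C7 and C6-C11, the point at 42% of the stretch of the path in which the bonds change has an electronic energy at B3LYP-D3(BJ)/def2-SVP in the gas phase of 19.6 kcal/mol above the complex of the two partners, with 2.18 Å for C2-C7 (bond order 0.32), 2.16 Å for C6-C11 (0.32). The path goes on beyond the point at 42% of that stretch: the energy there is still 51.8 kcal/mol above the minimum at the product end of the path. The calculation gives a reaction energy that comes to -32.2 kcal/mol between the minima at the two ends of the path, in electronic energy at B3LYP-D3(BJ)/def2-SVP in the gas phase.

How high is the barrier? The climb comes out as a 20.6 kcal/mol barrier above the complex of the two partners, in electronic energy at ωB97M-V/def2-TZVP//B3LYP-D3(BJ)/def2-SVP in the gas phase. The path itself has a 19.6 kcal/mol barrier above the complex of the two partners, in electronic energy at B3LYP-D3(BJ)/def2-SVP in the gas phase. The blind forecast of 18.0 kcal/mol for the barrier in electronic energy above the complex of the two partners at B3LYP-D3(BJ)/def2-SVP in the gas phase proved 1.6 kcal/mol too low, which counts as a hit.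

Do C2-C7 and C6-C11 change together or one after the other? C6-C11 and C2-C7 are about equally far along at the transition state. C2-C7 has made half of its change by 56% of the stretch of the path in which the bonds change, and C6-C11 has made half of its change by 55% of that stretch. As to the sequence, the blind forecast that C6-C11 would change before C2-C7 along the path stays open: the calculation does not settle it. Turning to the position of the saddle point, the blind forecast that the transition state would be early holds: early or late is judged here by the bond orders: on average the two forming bonds have come 31% of their way at the transition state (early under 40%, late over 60%), which makes it early; the place on the way, in per cent of the stretch, is a second measure. The blind forecast that the path would run in one stage holds: the path runs in one stage.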